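`c1cncc([C:2](COC/[CH:4]=[CH:7]/[CH:9]=[CH2:6])=[CH2:8])c1`

Start with the drawing. C2 bears the pyridyl group, the terminal methylene C8 and a methylene of the ether tether. C4 stands at the other end of that tether and opens the chain C4, C7, C9, C6, which ends in the methylene C6. The step as drawn is `c1cncc([C:2](COC/[CH:4]=[CH:7]/[CH:9]=[CH2:6])=[CH2:8])c1>>c1cncc([C@@:2]23COC[C@H:4]2[CH:7]=[CH:9][CH2:6][CH2:8]3)c1`. As drawn, from left to right, this step is an intramolecular Diels-Alder reaction. C4-C2 and C6-C8 are the new bonds. C7-C9 rises to a double bond, while C6-C9, C7-C4 and C8-C2 each drop to a single bond. The product as drawn has a six-membered carbon ring fused to a five-membered ring that holds the oxygen.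

What could be said from the structures alone? The forecaster reasoned that a tether of three atoms would pull the forming C4-C2 bond away from its ideal approach in a trans transition state. The forecaster expected limited activation from the pyridyl group. It reasoned that these effects should raise the barrier. For the overall change, the forecaster reasoned that trading two pi bonds for two sigma bonds should release much energy. It also expected the lost pyridyl conjugation and the fused ring to give some of that back.

To test any of this, one must know which energy is meant. What follows is electronic energy at ωB97M-V/def2-TZVP on geometries from B3LYP-D3(BJ)/def2-SVP in the gas phase wherever nothing else is named, with each barrier counted from the reactant at its lowest located minimum.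

What is the height of the saddle point, then? The calculation finds a barrier of 25.3 kcal/mol in electronic energy above the reactant at its lowest located minimum at ωB97M-V/def2-TZVP//B3LYP-D3(BJ)/def2-SVP in the gas phase. The blind forecast of 30.0 kcal/mol for the barrier in electronic energy above the reactant at its lowest located minimum at ωB97M-V/def2-TZVP//B3LYP-D3(BJ)/def2-SVP in the gas phase came out 4.7 kcal/mol too high.

Is that bare figure all one needs to know? Zero-point energy is the vibrational energy that a molecule retains even in its lowest state. With that term in the count, the step shows a barrier of 26.2 kcal/mol in electronic energy with zero-point energy above the reactant at its lowest located minimum at ωB97M-V/def2-TZVP//B3LYP-D3(BJ)/def2-SVP in the gas phase. Enthalpy brings a barrier of 24.8 kcal/mol in enthalpy above the reactant at its lowest located minimum at ωB97M-V/def2-TZVP//B3LYP-D3(BJ)/def2-SVP in the gas phase. Next, the harmonic treatment yields a barrier of 29.8 kcal/mol in free energy (harmonic, 1 atm) above the reactant at its lowest located minimum at ωB97M-V/def2-TZVP//B3LYP-D3(BJ)/def2-SVP in the gas phase. What if the low modes are handled apart? Then the calculation has a barrier of 28.3 kcal/mol in free energy (low modes after Grimme, 1 atm) above the reactant at its lowest located minimum at ωB97M-V/def2-TZVP//B3LYP-D3(BJ)/def2-SVP in the gas phase. And what does the standard state do? The harmonic count gives a barrier of 29.8 kcal/mol in free energy (harmonic, 1 M) above the reactant at its lowest located minimum at ωB97M-V/def2-TZVP//B3LYP-D3(BJ)/def2-SVP in the gas phase. The count with the treated modes reaches a barrier of 28.3 kcal/mol in free energy (low modes after Grimme, 1 M) above the reactant at its lowest located minimum at ωB97M-V/def2-TZVP//B3LYP-D3(BJ)/def2-SVP in the gas phase.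

From where should the climb be counted? The path itself begins at a minimum of its own, and that start carries a barrier of 21.4 kcal/mol in electronic energy above the minimum at the reactant end of the path at ωB97M-V/def2-TZVP//B3LYP-D3(BJ)/def2-SVP in the gas phase.

Where does the step lead? The path ends with a -32.2 kcal/mol reaction energy in electronic energy between the minima at the two ends of the path at ωB97M-V/def2-TZVP//B3LYP-D3(BJ)/def2-SVP in the gas phase. The same two minima also show a -27.8 kcal/mol reaction energy in electronic energy between the minima at the two ends of the path at B3LYP-D3(BJ)/def2-SVP in the gas phase. The relaxed molecules have a -29.7 kcal/mol reaction energy in electronic energy between the separate, relaxed molecules of the two sides at ωB97M-V/def2-TZVP//B3LYP-D3(BJ)/def2-SVP in the gas phase. The blind forecast of -33.0 kcal/mol for the reaction energy in electronic energy between the separate, relaxed molecules of the two sides at ωB97M-V/def2-TZVP//B3LYP-D3(BJ)/def2-SVP in the gas phase came out 3.3 kcal/mol too low.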